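`C1COC([C@H:7]2C[CH:9]=[CH:4][CH:3]=[CH:5]2)O1`

H7-C9 is the bond to be made and H7-C7 the bond to be broken in the reaction `C1COC([C@H:7]2C[CH:9]=[CH:4][CH:3]=[CH:5]2)O1>>C1COC([C:7]2=[CH:5][CH:3]=[CH:4][CH2:9]C2)O1`. The step drawn here, read from left to right, is a [1,5]-sigmatropic hydrogen shift. The molecule on the left, `C1=CC[C@H](C2OCCO2)C=C1`, is a cyclohexadiene: a carbocycle of six atoms with two double bonds joined by one single bond, and with one substituent, a dioxolane ring. The molecule on the right, `C1=CCCC(C2OCCO2)=C1`, is again a cyclohexadiene with that one substituent.

In the labelled reactant, C7 is the ring carbon that holds H7 and the substituent. Its two ring neighbours are C5, which carries one hydrogen, and an unlabelled methylene group. That methylene group stands between C7 and C9, and its bonds are drawn alike on both sides of the arrow. C5-C3 and C4-C9 are the double bonds of the reactant, and C3-C4 is the single bond between them. The substituent is joined to C7 through its carbon between the two ring oxygens, and that carbon bears one hydrogen. Each oxygen thus stands two bonds from C7. C5, C3, C4 and C9 each carry one hydrogen in the reactant and no other group.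

The five carbons C7, C5, C3, C4 and C9 form the chain along which the bonding is rearranged, with C7 at one end and C9 at the other. H7-C7 breaks and H7-C9 forms. C7-C5 rises to a double bond, and C3-C4 rises to a double bond. C5-C3 drops to a single bond, and C4-C9 drops to a single bond. No carbon-carbon bond forms or breaks, and the substituent stays on C7.

In the product, C7 bears no hydrogen. It holds the substituent and is part of the double bond C7-C5, which places the substituent on a terminal carbon of the diene. C9 has become a methylene group, holding the former H7 and its original hydrogen, and it stands next to the unlabelled methylene group. C7 is a stereocentre as drawn in the reactant, and the product as drawn has no stereocentre.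

How far a bond has come means the share that it has made of its change in Wiberg bond order between the path's two ends; energies are electronic, at B3LYP-D3(BJ)/def2-SVP, in the gas phase, counted from the minimum at the reactant end of the path. 41.7 kcal/mol is the barrier, -1.3 kcal/mol the reaction energy. The saddle point has H7-C9 at 1.53 Å (bond order 0.43) and H7-C7 at 1.53 Å (bond order 0.43). The 508 steps of its class, computed alike, have a median of 49% for how far the two forming and breaking bonds have come at the saddle point, and eight of ten lie between 47% and 51%; here it is 49% on the mean: this step lies inside that span. These steps split at their median reaction energy, -3.4 kcal/mol: the half with the lower reaction energies has its saddle points at a median of 49%, the other half at 50%: in this class the two halves do not part clearly; this step is of the half with the higher reaction energies. Three classes, computed alike and ordered by their median reaction energies, each with that median and, behind it, the median of how far the bonds have come at its saddle points: 410 steps of the kind a 1,3-dipolar cycloaddition of a nitrile sulfide to an alkene: -33.6 kcal/mol, 27%; 53 steps of the kind a [2+2] cycloaddition of a ketene with an alkene to a cyclobutanone: -28.4 kcal/mol, 41%; this step's own class, 508 steps: -3.4 kcal/mol, 49%. At the more reliable ωB97M-V/def2-TZVP the median reaction energy for the 1,3-dipolar cycloaddition of a nitrile sulfide to an alkene would be about -44 kcal/mol in place of -33.6 kcal/mol.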